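Student: I see one molecule on the left and three on the right, so how do I read this as a single step?

Which bonds have to change so that `C=C(C)/N=C(/C)C(=C)O` comes apart into three molecules at one saddle point? Write the reaction with labels, `C=[C:3](O)/[C:5](C)=[N:2]\[C:8](C)=[CH2:6]>>C[C:5]#[N:2].C[C:8]#[CH:6].C=[CH:3]O`, and trace the reacting atoms. C3 bears a hydroxyl group and a methylene end, and it is bonded to C5. C5 carries a methyl group and is doubly bonded to N2. N2 is singly bonded to C8, which also carries a methyl group and is doubly bonded to C6. H6 sits on C6. Going round from H6 to C6, C8, N2, C5 and C3 gives six atoms, and the ring closes where C3-H6 forms.

Now compare the two sides. The bond C3-C5 breaks, which separates the part that holds the hydroxyl group. The bond C8-N2 breaks, which separates the nitrogen part from the remaining three carbons. The bond C6-H6 breaks, and the hydrogen appears on C3 in `C=CO`. What stays behind is `C[C:5]#[N:2]`, drawn with a triple bond between C5 and N2, and `[CH:6]#[C:8]C`, drawn with a triple bond between C8 and C6.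

That leaves open questions. How long are the four forming and breaking bonds at the saddle point? Where does the hydrogen sit between its two carbons?

For the geometry, the calculation gives C3-H6 at 1.27 Å and C6-H6 at 1.44 Å and C8-N2 at 1.88 Å and C3-C5 at 2.18 Å at the transition state.

To judge how far each bond has changed we need a measure: bond orders are Wiberg bond orders in the IAO basis and charges are IAO charges, at B3LYP-D3(BJ)/def2-SVP on the data set's geometries. On the hydrogen transfer, at the transition state, C6-H6 and C3-H6 are about equally far along. The two heavy-atom bonds show a C8-N2 bond order of 0.48 at the transition state and a C3-C5 bond order of 0.29. For the other two bonds of the ring the calculation gives a C8-C6 bond order of 2.28 and a C5-N2 bond order of 2.46. Is the change spread evenly over the ring? The calculation gives a synchronicity of 0.96 at the transition state, and on average the four forming and breaking bonds stand at 62% of their change in bond order at the transition state. As to which side the geometry looks like, the saddle point is late.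

Only now the energies, with the convention stated once: what follows is electronic energy at B3LYP-D3/TZVP in the gas phase wherever nothing else is named, with each barrier counted from the reactant as the data set optimised it on its own. Bond orders and charges are ours, at B3LYP-D3(BJ)/def2-SVP on the geometries of the RGD1 data set; the energies are that set's own, at B3LYP-D3/TZVP; the set assigned the saddle point to this reaction with a trained classifier, and it reports no path followed from it at a DFT level. How high is the climb for a step that gives up three bonds and makes one? The calculation gives a 94.0 kcal/mol barrier in electronic energy at B3LYP-D3/TZVP in the gas phase (above the reactant as the data set optimised it on its own). How do the two sides compare? The calculation gives a reaction energy in electronic energy at B3LYP-D3/TZVP in the gas phase (between the molecules of the two sides, each as the data set optimised it on its own) that comes to 39.2 kcal/mol. For the way back, in which three molecules meet in one ring, it gives a reverse barrier of 54.8 kcal/mol in electronic energy at B3LYP-D3/TZVP in the gas phase (above the separate products, each as the data set optimised it on its own).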